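Five atoms make up the ring in which the bonds change: three nitrogens from the azide `N#Cc1cccc([N:2]=[N+:6]=[N-:9])c1` and two carbons from the alkene `CO/[CH:4]=[CH:3]/C#N`. In the azide the chain runs N2, N6, N9, with N2 bound to a benzene ring that bears a cyano group and N9 as the free end of the chain. In the alkene, C3 carries a cyano group and C4 a methoxy group, and these two groups stand trans across the double bond.

What must happen to these atoms? The ends of the nitrogen chain, N2 and N9, each take up one alkene carbon, two new bonds form, and a five-membered ring closes. In the product C3-C4 drops to a single bond and N2-N6 drops to a single bond. The benzene ring, the methoxy group and both cyano groups stay in place as substituents, and every atom of the two molecules ends up in one product.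

Which nitrogen takes which carbon? The drawn structures allow two answers, and these are the two paths of the fork. One puts C3 on the terminal nitrogen N9 and C4 on N2: `N#Cc1cccc([N:2]=[N+:6]=[N-:9])c1.CO/[CH:4]=[CH:3]/C#N>>CO[C@H:4]1[N:2](c2cccc(C#N)c2)[N:6]=[N:9][C@@H:3]1C#N`. Its name is the cyano-bearing carbon at terminal nitrogen path. In its product `CO[C@@H:4]1[C@@H:3](C#N)[N:9]=[N:6][N:2]1c1cccc(C#N)c1`, the carbon with the methoxy group is bound to the nitrogen with the benzene ring, and the carbon with the cyano group is bound to the free end of the old chain. The other puts C3 on N2 and C4 on N9: `N#Cc1cccc([N:2]=[N+:6]=[N-:9])c1.CO/[CH:4]=[CH:3]/C#N>>CO[C@@H:4]1[N:9]=[N:6][N:2](c2cccc(C#N)c2)[C@H:3]1C#N`. This is the cyano-bearing carbon at substituted nitrogen path, and in its product `CO[C@@H]1N=NN(c2cccc(C#N)c2)[C@H]1C#N` the carbon with the cyano group neighbours the nitrogen with the benzene ring. Both paths start from the same two molecules and both build a ring from the same five atoms; they differ in the pairing.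

One convention comes in here for the atoms of this ring: by bond order is meant the Wiberg bond order in the IAO basis, by charge the IAO charge, at B3LYP-D3(BJ)/def2-SVP. How long are the two new bonds at each saddle point? Take the pairing of C3 with N9: N2-C4 at the transition state of the cyano-bearing carbon at terminal nitrogen path, 2.10 Å, and N9-C3, 2.10 Å, are about the same. Now the pairing of C3 with N2: N2-C3 at the transition state of the cyano-bearing carbon at substituted nitrogen path, 2.10 Å, is longer than N9-C4, 2.03 Å. Where do these two saddle points stand on their paths? The transition state is early in both paths.

How high is each barrier? What follows is electronic energy at ωB97M-V/def2-TZVP on geometries from B3LYP-D3(BJ)/def2-SVP in the gas phase, with each barrier counted from the separated molecules, wherever nothing else is named. Then the two barriers, side by side: from the cyano-bearing carbon at substituted nitrogen path to the cyano-bearing carbon at terminal nitrogen path the barrier in electronic energy above the separated molecules at ωB97M-V/def2-TZVP//B3LYP-D3(BJ)/def2-SVP in the gas phase goes down by 3.8 kcal/mol, from 25.7 kcal/mol to 21.9 kcal/mol. The cyano-bearing carbon at terminal nitrogen path is favoured over the cyano-bearing carbon at substituted nitrogen path, of the paths computed.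

How do the two products stand against the separated starting molecules? The reaction energy in electronic energy between the separate, relaxed molecules of the two sides at ωB97M-V/def2-TZVP//B3LYP-D3(BJ)/def2-SVP in the gas phase on the cyano-bearing carbon at terminal nitrogen path, -22.9 kcal/mol, is lower than that on the cyano-bearing carbon at substituted nitrogen path, -21.0 kcal/mol.

Each path also has a barrier from the method that produced the geometries. The barrier in electronic energy above the separated molecules at B3LYP-D3(BJ)/def2-SVP in the gas phase on the cyano-bearing carbon at substituted nitrogen path, 19.9 kcal/mol, is higher than that on the cyano-bearing carbon at terminal nitrogen path, 15.8 kcal/mol.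

What do the charges on the ring atoms show? The two saddle points can be set side by side atom by atom, beginning with the alkene carbons. One saddle point carries -0.25 e on C3 at the transition state of the cyano-bearing carbon at terminal nitrogen path and 0.15 e on C4. The other carries -0.17 e on C3 at the transition state of the cyano-bearing carbon at substituted nitrogen path and 0.10 e on C4.

Next comes the nitrogen that bears the benzene ring. The charge on N2 at the transition state of the cyano-bearing carbon at terminal nitrogen path, -0.19 e, is more negative than that at the transition state of the cyano-bearing carbon at substituted nitrogen path, -0.15 e. Then the free end of the chain. The charge on N9 at the transition state of the cyano-bearing carbon at substituted nitrogen path, -0.18 e, is more negative than that at the transition state of the cyano-bearing carbon at terminal nitrogen path, -0.13 e.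

Does the barrier go along with the charge on N9 at the transition state?

In this pair the lower barrier in electronic energy above the separated molecules at ωB97M-V/def2-TZVP//B3LYP-D3(BJ)/def2-SVP in the gas phase goes with the less negative charge on N9 at the transition state.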